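`C[C@H:7]([CH:2]=[CH2:8])[O:1][C:9](C)=[NH:4]`

Begin with the ring in which the bonds change: at the saddle point of this step it holds six reacting atoms, O1, C7, C2, C8, N4 and C9, in a chair, and the step as drawn is `C[C@H:7]([CH:2]=[CH2:8])[O:1][C:9](C)=[NH:4]>>C/[CH:7]=[CH:2]\[CH2:8][NH:4][C:9](C)=[O:1]`.

As drawn, from left to right, this step is a [3,3]-sigmatropic rearrangement of an allylic imidate to an amide (the Overman type).

What can you read off the left side? C7 carries a methyl group and is tied to O1, C2 and C8 share a double bond, and C9 carries a methyl group and has a double bond to N4. What must change to reach the right side? N4-C8 forms and O1-C7 breaks. C9-O1 rises to a double bond and N4-C9 drops to a single bond. C7-C2 rises to a double bond and C2-C8 drops to a single bond.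

Where do the structures come from? The saddle point and the minima on both sides were optimised at B3LYP-D3(BJ)/def2-SVP, and each other level is a single point on those geometries. That leaves two open questions for you: what does each level give for this step, and how far does each number stand from the one at the geometry's own level?

Unless something else is named, barriers are counted from the reactant at its lowest located minimum and given in electronic energy, in the gas phase, at B3LYP-D3(BJ)/def2-SVP.

Take the barrier. The calculation gives a 37.8 kcal/mol barrier above the reactant at its lowest located minimum, in electronic energy at B3LYP-D3(BJ)/def2-SVP in the gas phase. What comes from the first single point? It gives a 44.6 kcal/mol barrier above the reactant at its lowest located minimum, in electronic energy at M06-2X/def2-TZVP//B3LYP-D3(BJ)/def2-SVP in the gas phase. And the second? Here you read a 43.0 kcal/mol barrier above the reactant at its lowest located minimum, in electronic energy at ωB97M-V/def2-TZVP//B3LYP-D3(BJ)/def2-SVP in the gas phase.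

Now look at the two ends of the path, amide against imidate. The optimisation level gives a reaction energy of -17.7 kcal/mol between the reactant and the product, each at its lowest located minimum, in electronic energy at B3LYP-D3(BJ)/def2-SVP in the gas phase. The first single point gives a reaction energy of -13.8 kcal/mol between the reactant and the product, each at its lowest located minimum, in electronic energy at M06-2X/def2-TZVP//B3LYP-D3(BJ)/def2-SVP in the gas phase. The second gives a reaction energy of -14.4 kcal/mol between the reactant and the product, each at its lowest located minimum, in electronic energy at ωB97M-V/def2-TZVP//B3LYP-D3(BJ)/def2-SVP in the gas phase.

Back to the barrier, then: how far does each single point stand from the geometry's own level? Take them in the same order. From B3LYP-D3(BJ)/def2-SVP to M06-2X/def2-TZVP//B3LYP-D3(BJ)/def2-SVP the barrier, counted from the reactant at its lowest located minimum, rises by 6.8 kcal/mol; both barriers are in electronic energy in the gas phase. Next comes the second single point: from B3LYP-D3(BJ)/def2-SVP to ωB97M-V/def2-TZVP//B3LYP-D3(BJ)/def2-SVP the barrier, counted from the reactant at its lowest located minimum, rises by 5.2 kcal/mol; both barriers are in electronic energy in the gas phase.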